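I start with the drawing. Here it is: `C[B:8](C)[C@H:2]1[CH:3]=[CH:5][CH:7]=[C:9]1c1ccoc1>>C[B:8](C)[C@@:9]1(c2ccoc2)[CH:2]=[CH:3][CH:5]=[CH:7]1`. The dimethylboryl group sits on C2 through B8, and C2 also carries one hydrogen. C9 is the ring neighbour of C2, and C9 carries the furan ring. The ring has five carbons: C2, C3, C5, C7 and C9. On the left its double bonds are C3-C5 and C7-C9. On the right they are C2-C3 and C5-C7.

I can name the changes now. B8-C9 forms and B8-C2 breaks. C2-C3 rises to a double bond, and so does C7-C5. C9-C7 drops to a single bond, and so does C5-C3. On the right, C9 bears both boron and the furan ring.

The step drawn here, read from left to right, is a [1,5]-sigmatropic shift of a boryl group around a cyclopentadiene ring.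

How high should the barrier be? The forecaster pictured the empty orbital of boron bridging C2 and C9. The forecaster expected a boryl group to migrate more easily than a hydrogen or an alkyl group. It expected the substituted carbon C9 to add cost at the transition state and in the product. The forecaster reasoned that the furan ring would lose its conjugation with the diene once C9 became saturated. The forecaster assumed that boron would gain nothing to make up for that loss. The forecaster concluded that the product should lie above the reactant.

Now I need an energy, and I fix the convention first. The level is ωB97M-V/def2-TZVP//B3LYP-D3(BJ)/def2-SVP in the gas phase and the energies are given in electronic energy, unless something else is named; a barrier is counted from the reactant at its lowest located minimum. The calculation gives a 7.9 kcal/mol barrier in electronic energy above the reactant at its lowest located minimum at ωB97M-V/def2-TZVP//B3LYP-D3(BJ)/def2-SVP in the gas phase. On the height of the climb, the blind forecast of 15.0 kcal/mol for the barrier in electronic energy above the reactant at its lowest located minimum at ωB97M-V/def2-TZVP//B3LYP-D3(BJ)/def2-SVP in the gas phase came out 7.1 kcal/mol too high.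

I keep the same geometries and swap the method. The barrier in electronic energy above the reactant at its lowest located minimum in the gas phase, always with the saddle point and the minima on both sides as optimised at B3LYP-D3(BJ)/def2-SVP, comes to 10.0 kcal/mol at B3LYP-D3(BJ)/def2-SVP, 7.5 kcal/mol at M06-2X/6-311+G(d,p), 7.7 kcal/mol at M06-2X/def2-TZVP, 9.3 kcal/mol at ωB97X-D/def2-TZVP and 7.9 kcal/mol at ωB97M-V/def2-TZVP.

Now I take the shifts one at a time. Going from B3LYP-D3(BJ)/def2-SVP to M06-2X/6-311+G(d,p)//B3LYP-D3(BJ)/def2-SVP, in electronic energy in the gas phase, lowers the barrier, counted from the reactant at its lowest located minimum, by 2.5 kcal/mol. Next, going from B3LYP-D3(BJ)/def2-SVP to M06-2X/def2-TZVP//B3LYP-D3(BJ)/def2-SVP, in electronic energy in the gas phase, lowers the barrier, counted from the reactant at its lowest located minimum, by 2.3 kcal/mol. Then going from B3LYP-D3(BJ)/def2-SVP to ωB97X-D/def2-TZVP//B3LYP-D3(BJ)/def2-SVP, in electronic energy in the gas phase, moves the barrier, counted from the reactant at its lowest located minimum, by 0.7 kcal/mol, which counts as about the same.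

The surroundings are my last variation. Going from the gas phase to a conductor-like polarizable continuum model of acetonitrile at B3LYP-D3(BJ)/def2-SVP, in electronic energy, moves the barrier, counted from the reactant at its lowest located minimum, by 0.3 kcal/mol, which counts as about the same, and going from the gas phase to the SMD (solvation model based on density) continuum model of acetonitrile at B3LYP-D3(BJ)/def2-SVP, in electronic energy, moves the barrier, counted from the reactant at its lowest located minimum, by 0.6 kcal/mol, which counts as about the same. Going from the gas phase to a conductor-like polarizable continuum model of toluene at B3LYP-D3(BJ)/def2-SVP, in electronic energy, moves the barrier, counted from the reactant at its lowest located minimum, by 0.2 kcal/mol, which counts as about the same, and going from the gas phase to the SMD (solvation model based on density) continuum model of toluene at B3LYP-D3(BJ)/def2-SVP, in electronic energy, moves the barrier, counted from the reactant at its lowest located minimum, by 0.3 kcal/mol, which counts as about the same.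

Where does the step lead? I note an 8.1 kcal/mol reaction energy in electronic energy between the minima at the two ends of the path at B3LYP-D3(BJ)/def2-SVP in the gas phase. I also note a 5.8 kcal/mol reaction energy in electronic energy between the minima at the two ends of the path at ωB97M-V/def2-TZVP//B3LYP-D3(BJ)/def2-SVP in the gas phase. I keep a 5.8 kcal/mol reaction energy in electronic energy between the separate, relaxed molecules of the two sides at ωB97M-V/def2-TZVP//B3LYP-D3(BJ)/def2-SVP in the gas phase. The blind forecast of 4.0 kcal/mol for the reaction energy in electronic energy between the separate, relaxed molecules of the two sides at ωB97M-V/def2-TZVP//B3LYP-D3(BJ)/def2-SVP in the gas phase came out 1.8 kcal/mol too low, which counts as a hit.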